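`FC(F)(F)O/[CH:1]=[CH:2]/[CH:3]=[CH:7]/CCC[CH:9]=[CH2:5]`

Take C7-C9 and C1-C5, the two bonds that have to be made in `FC(F)(F)O/[CH:1]=[CH:2]/[CH:3]=[CH:7]/CCC[CH:9]=[CH2:5]>>FC(F)(F)O[C@H:1]1[CH2:5][C@H:9]2CCC[C@H:7]2[CH:3]=[CH:2]1`. Neither exists on the left; both stand on the right. No bond has to break outright, yet every double bond of the reactant has to change. C2-C1, C7-C3 and C9-C5 each drop to a single bond, and C3-C2 rises to a double bond.

What else can be read from the drawing? C1 carries an oxygen that bears the trifluoromethyl group, and a chain of three methylene groups links C7 to C9, so a ring closes there. The product holds a six-membered ring fused to a five-membered ring. As drawn, from left to right, this step is an intramolecular Diels-Alder reaction.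

What has to be known next is how much any energy for this step depends on the level behind it. The saddle point, cis in shape, and the minima on both sides were optimised at B3LYP-D3(BJ)/def2-SVP, and each other level is a single point on those structures. Two questions stay open. How high is the saddle point above the reactant? And how far does that figure differ from level to level? Energies are given in electronic energy at B3LYP-D3(BJ)/def2-SVP in the gas phase and a barrier is counted from the reactant at its lowest located minimum, unless something else is named.

Start with the differences. What does the first of the other levels do to the barrier? Set against B3LYP-D3(BJ)/def2-SVP, PBE0-D3(BJ)/def2-SVP//B3LYP-D3(BJ)/def2-SVP lowers the barrier, counted from the reactant at its lowest located minimum, by 1.9 kcal/mol; both barriers are in electronic energy in the gas phase. And what does the remaining level do to it? Set against B3LYP-D3(BJ)/def2-SVP, ωB97X-D/6-311+G(d,p)//B3LYP-D3(BJ)/def2-SVP raises the barrier, counted from the reactant at its lowest located minimum, by 5.6 kcal/mol; both barriers are in electronic energy in the gas phase.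

Which heights lie behind those differences? One set of structures, the saddle point and the minima on both sides as optimised at B3LYP-D3(BJ)/def2-SVP, gives a barrier in electronic energy above the reactant at its lowest located minimum in the gas phase of 20.9 kcal/mol at B3LYP-D3(BJ)/def2-SVP, 19.0 kcal/mol at PBE0-D3(BJ)/def2-SVP and 26.5 kcal/mol at ωB97X-D/6-311+G(d,p).

One more thing has to be checked: what does the whole step come to, from the open chain to the fused rings? The calculation arrives at a reaction energy that comes to -36.7 kcal/mol between the reactant and the product, each at its lowest located minimum, in electronic energy at B3LYP-D3(BJ)/def2-SVP in the gas phase. Next comes a reaction energy that comes to -46.4 kcal/mol between the reactant and the product, each at its lowest located minimum, in electronic energy at PBE0-D3(BJ)/def2-SVP//B3LYP-D3(BJ)/def2-SVP in the gas phase. Then comes a reaction energy that comes to -41.7 kcal/mol between the reactant and the product, each at its lowest located minimum, in electronic energy at ωB97X-D/6-311+G(d,p)//B3LYP-D3(BJ)/def2-SVP in the gas phase.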